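On the reacting atoms of `C=[C:7]1O[CH:8]=[CH:6][N:3]1N>>C=[C:7]1O[CH:8]1/[CH:6]=[N:3]/N` the drawing places an exocyclic methylene group on C7, an amino group on N3, and a ring oxygen between C7 and C8. This step is classed by the bonds that change in it: a carbon-carbon bond forms, a carbon-nitrogen bond breaks, a carbon-nitrogen single bond becomes a double bond and a carbon-carbon double bond becomes a single bond; the other members are steps that start from one molecule, taken from two public data sets and computed anew, that share this pattern. In the steps of one class the same bonds change and the same ones share an atom; the members have at most 10 non-hydrogen atoms. The reactant is a five-membered ring made up of C7, the oxygen, C8, C6 and N3, with a double bond between C8 and C6. Each of these two carbons bears one hydrogen. C7 bears none: its three neighbours are the methylene carbon, the oxygen and N3. N3 also has three neighbours, namely C7, C6 and the amino nitrogen. In the step, the two carbons on either side of the oxygen become bonded: C7-C8 forms and N3-C7 breaks, which opens the five-membered ring at N3. N3-C6 rises to a double bond and C8-C6 drops to a single bond. At the saddle point N3, C7, C8 and C6 form a ring of four atoms. New in the product is a three-membered ring of C7, C8 and the oxygen. C7 now bears the oxygen, C8 and the methylene group; C8 bears the oxygen, C7, a hydrogen and C6. Outside the ring, C6 bears a hydrogen and is doubly bonded to N3, which keeps the amino group as its other neighbour. One level throughout, B3LYP-D3(BJ)/def2-SVP, gas phase, geometries and harmonic frequencies included; in this class one molecule passes through the saddle point; each barrier is taken from the minimum at the reactant end of the path. A barrier with zero-point energy is the electronic barrier plus the change in the energy that vibrations retain at absolute zero. This step's barrier: 77.5 kcal/mol in electronic energy, 74.8 kcal/mol with zero-point energy; the correction is -2.7 kcal/mol. In the 194 steps counted for this class the median correction is -2.3 kcal/mol, four in five from -3.1 kcal/mol to -1.6 kcal/mol; this step's correction lies inside that range. To estimate a further step of this class, take 2.3 kcal/mol off its electronic barrier and expect to be within 0.8 kcal/mol, as for at least four in five counted steps. Here: 75.2 kcal/mol with the median correction, 74.8 kcal/mol by the calculation: 0.4 kcal/mol apart, inside the margin.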